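What happens to the atoms of this allylic sulfoxide in its rearrangement, and what barrier belongs to the step?

Begin with what is drawn at the reacting atoms: `C[S@@:1]([CH2:3][C:4](c1ccncc1)=[CH2:9])=[O:6]>>C[S:1][O:6][CH2:9][C:4](c1ccncc1)=[CH2:3]`. As drawn, from left to right, this step is a [2,3]-sigmatropic rearrangement of an allylic sulfoxide or selenoxide (the Mislow-Evans type).

Take the left side slowly. S1 carries three groups: a methyl group, O6 through a double bond, and the methylene carbon C3, and it is drawn as a stereocentre. C3 is bonded to C4, the substituted carbon of the alkene. C4 bears a pyridine ring, joined through the ring carbon opposite the ring nitrogen, and its double bond runs to C9, a methylene end with two hydrogens.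

Now walk along the chain O6, S1, C3, C4, C9: it holds five atoms, with the oxygen at one end and the methylene carbon at the other. Those two ends are the atoms that join. C9-O6 forms, a new bond from the methylene carbon to the oxygen. C3-S1 breaks, and the sulfur keeps its hold on the chain through O6 alone. S1-O6 drops to a single bond. C9-C4 drops to a single bond, and C4-C3 rises to a double bond. At the saddle point S1, O6, C9, C4 and C3 form a ring of five atoms. The methyl group stays on S1 and the pyridine ring stays on C4. The product `[CH2:3]=[C:4]([CH2:9][O:6][S:1]C)c1ccncc1` is new in its open chain of sulfur, oxygen and carbon: S1 now bears the methyl group and O6, and C3 is the methylene end of the alkene on C4.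

Gas phase, electronic energies, barriers from the reactant at its lowest located minimum; the geometries come from B3LYP-D3(BJ)/def2-SVP. 11.9 kcal/mol at B3LYP-D3(BJ)/def2-SVP, 18.7 kcal/mol at B3LYP-D3(BJ)/def2-TZVP: this step's barrier moves by +6.8 kcal/mol between the two. For that change the class's median is +5.6 kcal/mol over 63 steps computed alike; eight of ten lie between +2.4 kcal/mol and +6.9 kcal/mol; this step lies inside that span. For a next step of this class computed alike: add the class's median to the barrier at B3LYP-D3(BJ)/def2-SVP and allow for 3.2 kcal/mol: in eight of ten or more of these steps the sum lay that near the barrier at B3LYP-D3(BJ)/def2-TZVP. For this step the sum is 17.5 kcal/mol and the barrier at B3LYP-D3(BJ)/def2-TZVP 18.7 kcal/mol: 1.2 kcal/mol apart, within the allowance; taken as it is, the barrier at B3LYP-D3(BJ)/def2-SVP misses that at B3LYP-D3(BJ)/def2-TZVP by 6.8 kcal/mol; this step is one of the 63 steps counted.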